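Look at the step as drawn, class: `CO[C:3](=[CH2:1])/[CH:9]=[CH:2]/OC.CC(=O)[C:8]#[CH:4]>>CO[C:3]1=[CH:9][C@@H:2](OC)[CH:4]=[C:8](C(C)=O)[CH2:1]1`. What sits on the reacting atoms? In the left-hand molecule a chain of four carbons runs C1, C3, C9, C2, with double bonds at C1-C3 and C9-C2. C1 is a bare methylene end, C3 carries a methoxy group, C9 carries a hydrogen, and C2 carries another methoxy group. In the other molecule C8 and C4 share a triple bond; C8 carries the acetyl group and C4 a hydrogen.

Which bonds must form? Read the product and you find two new ones: C1-C8 forms and C2-C4 forms. The product holds a ring of six carbons. In it, C3-C9 rises to a double bond, C1-C3 and C9-C2 each drop to a single bond, and C8-C4 is drawn as a double bond.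

As drawn, from left to right, this step is a Diels-Alder reaction with an alkyne as the dienophile. Turning an acyl group about its bond to the alkyne carbon can give more than one saddle point, and only one of them is given here, so its barrier is not shown to be the lowest; in a check of twelve reactions of ester and ketone alkynes (b3lyp-d3bj with def2-svp, three starts each, one group turned) two or three were found, the next about as high as the lowest on ten.

Now leave the drawing. The saddle point, where the reacting atoms form a ring of six atoms, was optimised at B3LYP-D3(BJ)/def2-SVP, and so were the minima on both sides. Every other level you will meet here is a single point on those geometries. How high is the barrier on them? How much energy does the whole step release? And how far do those two numbers differ from level to level?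

What follows is electronic energy at B3LYP-D3(BJ)/def2-SVP in the gas phase, with each barrier counted from the separated molecules, wherever nothing else is named. For the saddle point, the calculation gives a barrier of 13.6 kcal/mol at B3LYP-D3(BJ)/def2-SVP in the gas phase, in electronic energy, above the separated molecules. The whole step comes with a reaction energy of -64.3 kcal/mol at B3LYP-D3(BJ)/def2-SVP in the gas phase, in electronic energy, between the separate, relaxed molecules of the two sides.

What happens if you keep the functional and change only the basis set? That takes you to B3LYP-D3(BJ)/def2-TZVP. Here the saddle point carries a barrier of 17.8 kcal/mol at B3LYP-D3(BJ)/def2-TZVP//B3LYP-D3(BJ)/def2-SVP in the gas phase, in electronic energy, above the separated molecules. For the whole step you get a reaction energy of -57.7 kcal/mol at B3LYP-D3(BJ)/def2-TZVP//B3LYP-D3(BJ)/def2-SVP in the gas phase, in electronic energy, between the separate, relaxed molecules of the two sides. Set against B3LYP-D3(BJ)/def2-SVP, B3LYP-D3(BJ)/def2-TZVP//B3LYP-D3(BJ)/def2-SVP raises the barrier, counted from the separated molecules, by 4.2 kcal/mol; both barriers are in electronic energy in the gas phase.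

Now keep that basis set and change the functional, which brings you to M06-2X/def2-TZVP. On this level the saddle point carries a barrier of 20.9 kcal/mol at M06-2X/def2-TZVP//B3LYP-D3(BJ)/def2-SVP in the gas phase, in electronic energy, above the separated molecules. The whole step comes with a reaction energy of -60.4 kcal/mol at M06-2X/def2-TZVP//B3LYP-D3(BJ)/def2-SVP in the gas phase, in electronic energy, between the separate, relaxed molecules of the two sides. Set against B3LYP-D3(BJ)/def2-SVP, M06-2X/def2-TZVP//B3LYP-D3(BJ)/def2-SVP raises the barrier, counted from the separated molecules, by 7.3 kcal/mol; both barriers are in electronic energy in the gas phase.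

One level remains, and it returns to the basis set of the geometries: PBE0-D3(BJ)/def2-SVP. What do you find there? The saddle point carries a barrier of 12.1 kcal/mol at PBE0-D3(BJ)/def2-SVP//B3LYP-D3(BJ)/def2-SVP in the gas phase, in electronic energy, above the separated molecules. The whole step comes with a reaction energy of -73.7 kcal/mol at PBE0-D3(BJ)/def2-SVP//B3LYP-D3(BJ)/def2-SVP in the gas phase, in electronic energy, between the separate, relaxed molecules of the two sides. Set against B3LYP-D3(BJ)/def2-SVP, PBE0-D3(BJ)/def2-SVP//B3LYP-D3(BJ)/def2-SVP lowers the barrier, counted from the separated molecules, by 1.5 kcal/mol; both barriers are in electronic energy in the gas phase.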